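`CC(C)[C:1]([C:9]1=[C:4]([CH3:7])CCC1)=[O:2]>>CC(C)/[C:1](=[C:9]1\CCC[C:4]1=[CH2:7])[OH:2]`

`COC(OC)[C:1](=[O:2])[C:9]1=[C:4]([CH3:7])CCC1>>COC(OC)/[C:1]([OH:2])=[C:9]1\CCC[C:4]1=[CH2:7]`

The pair shown is made of two reactions of a single class: each time, from left to right as drawn, a [1,5] sigmatropic shift of hydrogen from a methyl group, cis to the carbonyl group, to the oxygen of an enone or enal, giving a dienol.

The two reactions differ in one group, the one on C1: an isopropyl group in the isopropyl member, a dimethoxymethyl group in the dimethoxymethyl member. On the left-hand side of each stands a five-membered carbocycle whose ring double bond joins C4 and C9. C4 carries the methyl carbon C7, which holds H7, and C9 carries the carbonyl carbon C1, double-bonded to O2. On the right-hand side stands the dienol, with its five-membered ring and two exocyclic double bonds, one from C4 and one from C9. The O2-H7 bond is new on the right-hand side, and the H7-C7 bond is lost. C7-C4 rises to a double bond, as does C9-C1, while C4-C9 drops to a single bond, as does C1-O2. The changed group is bonded to the carbonyl carbon on the left-hand side and to the hydroxy-bearing carbon of the C9-C1 double bond on the right-hand side. That carbon is C1 both times, so on each side the group sits directly on an atom whose bonds change.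

Either member's reaction energy is a difference between the reactant and the product, each at its lowest located minimum: right-hand side less left-hand side; gas phase and electronic energy are common to the four reaction energies; lower means more negative or less positive, and a lower member is named only where the two differ by more than 1.0 kcal/mol; structures are not part of the comparison: reactants and products are those optimised at B3LYP-D3(BJ)/def2-SVP for both levels.

At B3LYP-D3(BJ)/def2-SVP the reaction energy of the isopropyl member is 13.4 kcal/mol and that of the dimethoxymethyl member 12.2 kcal/mol: a difference of 1.2 kcal/mol, and the dimethoxymethyl member lies lower.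

Taken at ωB97M-V/def2-TZVP, the reaction energy is 13.2 kcal/mol in the isopropyl member's case and 11.2 kcal/mol in the dimethoxymethyl member's: the dimethoxymethyl member is lower in reaction energy by 2.0 kcal/mol.

The difference, the dimethoxymethyl member's reaction energy less the isopropyl member's, is itself a reaction energy: that of a formal exchange, the dimethoxymethyl member's reaction run forwards and the isopropyl member's run backwards.

From B3LYP-D3(BJ)/def2-SVP to ωB97M-V/def2-TZVP, -0.2 kcal/mol is the shift of the isopropyl member's reaction energy and -1.0 kcal/mol that of the dimethoxymethyl member's; that takes the difference from -1.2 kcal/mol to -2.0 kcal/mol: a change of 0.8 kcal/mol.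

In this class, where 148 pairs of 120 reactions are counted, a reaction energy shifts by 0.8 kcal/mol in the median, a difference by 0.6 kcal/mol (sizes only); eight in ten differences change by 1.2 kcal/mol at most; 89 pairs can be ranked at B3LYP-D3(BJ)/def2-SVP, and at ωB97M-V/def2-TZVP the ranking is unchanged in 65, reversed in 1 and lost, as too close, in 23; the pairs counted for the class include this pair.

Given a further pair from this class, no correction is applied: the difference at B3LYP-D3(BJ)/def2-SVP is taken over at ωB97M-V/def2-TZVP, and eight times out of ten that misses by 1.2 kcal/mol or less; of the 89 ranked pairs the ranking survives in 65; a difference changes by 0.6 kcal/mol in the median, a reaction energy on its own shifts by 0.8 kcal/mol: more, though not twice as much; agreement between the two settings is counted; the accuracy of either level is a separate matter.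

For this pair the rule is off by 0.8 kcal/mol, a miss within the 1.2 kcal/mol that covers eight pairs in ten; the ranking is the same both times: the dimethoxymethyl member lies lower at B3LYP-D3(BJ)/def2-SVP and at ωB97M-V/def2-TZVP.

How often such an estimate holds was counted on some computed cases of the class; for further cases it may hold less often.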